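The forecaster judged that the two end nitrogens of the dipole would be quite unlike each other. The step in question is `C/[N:2]=[N+:5](\C)[N-:8]C(=O)C(F)(F)F.N#CC[CH:4]=[CH2:9]>>C[N:2]1[N:5](C)[N:8](C(=O)C(F)(F)F)[C@H:4](CC#N)[CH2:9]1`.

The step drawn here, read from left to right, is a 1,3-dipolar cycloaddition of an azimine to an alkene.

Partner A is `C/[N:2]=[N+:5](\C)[N-:8]C(=O)C(F)(F)F`, which bears N2, N5 and N8, and partner B is `[CH2:9]=[CH:4]CC#N`, which bears C4 and C9. N2 carries a methyl group, N5 carries a second methyl group, and N8 carries the trifluoroacetyl group. C4 carries the cyanomethyl chain, and C9 is the unsubstituted methylene end of the alkene. N2-C9 and N8-C4 form. The product is a five-membered ring.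

How should the two new bonds compare at the transition state? The forecaster reasoned that N2 would be the stronger nucleophile and that it would reach the unsubstituted carbon C9. The trifluoroacetyl group should pull the lone pair of N8 into the carbonyl, so N8 should be a much weaker nucleophile. It would also have to bond to the internal carbon C4. The forecaster concluded that N2-C9 should be substantially more advanced and that N8-C4 should be noticeably longer.

What should the barrier be? The forecaster thought the alkene would be only weakly activated because a methylene would insulate the cyano group from the double bond. The acyl group should also dampen the dipole. Bringing two molecules together should then add an entropic cost. The forecaster inferred its free energy barrier from these effects.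

And how should the transition state look? The forecaster reasoned that the forming bonds would be long and that the ring would not yet be puckered, so the transition state should sit early.

Now the calculation, and with it the shape of the path. The path runs in one stage. Its saddle point shows a single imaginary frequency of 356i cm-1. Of the stretching of the two forming bonds in the imaginary mode, N2-C9 makes up 74%.

Which pair of frontier orbitals stands nearer in energy? The gap from the HOMO of partner B to the LUMO of partner A at B3LYP-D3(BJ)/def2-SVP, 5.1 eV, is smaller than the gap from the HOMO of partner A to the LUMO of partner B at B3LYP-D3(BJ)/def2-SVP, 6.7 eV.

How high is the climb? The level is ωB97M-V/def2-TZVP//B3LYP-D3(BJ)/def2-SVP in the gas phase and the energies are given in free energy (harmonic, 1 atm), unless something else is named; a barrier is counted from the separated molecules. The transition state computed for this step is the exo one. Between the two ends of the step the calculation finds a reaction energy of -27.3 kcal/mol in free energy (harmonic, 1 atm) between the separate, relaxed molecules of the two sides at ωB97M-V/def2-TZVP//B3LYP-D3(BJ)/def2-SVP in the gas phase. What does it cost to bring the two molecules into shape? The electronic distortion energy of partner A at B3LYP-D3(BJ)/def2-SVP in the gas phase, 10.6 kcal/mol, and that of partner B, 11.4 kcal/mol, are about the same. Against this stands an electronic interaction energy of -18.0 kcal/mol between the two distorted partners at the transition state at B3LYP-D3(BJ)/def2-SVP in the gas phase. On the electronic side the computed saddle point carries a barrier in electronic energy above the separated molecules at B3LYP-D3(BJ)/def2-SVP in the gas phase that comes to 4.1 kcal/mol. In free energy the calculation arrives at a barrier in free energy (harmonic, 1 atm) above the separated molecules at ωB97M-V/def2-TZVP//B3LYP-D3(BJ)/def2-SVP in the gas phase that comes to 28.4 kcal/mol. The blind forecast of 27.0 kcal/mol for the barrier in free energy (harmonic, 1 atm) above the separated molecules at ωB97M-V/def2-TZVP//B3LYP-D3(BJ)/def2-SVP in the gas phase came out 1.4 kcal/mol too low, which counts as a hit.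

What are the lengths of the new bonds? The optimised structure has N2-C9 at 2.01 Å at the transition state. The forecast of 2.15 Å for N2-C9 came out 0.14 Å too long, which counts as a hit. The other new bond appears in that structure as N8-C4 at 2.19 Å. The forecast of 2.40 Å for N8-C4 came out 0.21 Å too long.

The remaining question is where the saddle point lies along the path. Bond orders are Wiberg bond orders in the IAO basis and charges are IAO charges, at B3LYP-D3(BJ)/def2-SVP. The new bonds appear there as N2-C9 with a bond order of 0.46 at the transition state and N8-C4 with a bond order of 0.32. Within the two molecules the calculation has N2-N5 with a bond order of 1.32 and C9-C4 with a bond order of 1.46. N2-C9 has made 46% of its change in bond order, and N8-C4 has made 34% of its change in bond order. On average the two forming bonds stand at 40% of their change in bond order. The blind forecast that the transition state would be early holds: the saddle point is early.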